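`C[C:8](=[O:4])[N:7](C)[SiH2:9]C1CCCC1`

Si9 is the atom to look at in `C[C:8](=[O:4])[N:7](C)[SiH2:9]C1CCCC1>>C/[C:8]([O:4][SiH2:9]C1CCCC1)=[N:7]\C`. As drawn, it carries two hydrogens, a cyclopentyl ring and N7. N7 in turn bears a methyl group and the acyl carbon C8, and C8 carries a methyl group and the doubly bonded O4. The second member, `CC(=O)N(C)[SiH2]c1ccc([N+](=O)[O-])cc1`, has the same amide part and the same two hydrogens on silicon, with a 4-nitrophenyl ring where the cyclopentyl ring stood.

What must change between the two ends? Si9-O4 forms and Si9-N7 breaks. N7-C8 rises to a double bond, and C8-O4 drops to a single bond. Silicon moves from the nitrogen of the amide unit to its oxygen.

Where does the varied group sit? It stands directly on Si9, the atom that trades one bond for another, and the group itself makes and breaks no bond. In the 4-nitrophenyl member an aromatic ring carbon is joined to silicon, with the nitro group at the para position of that ring. In the cyclopentyl member a saturated ring carbon takes that place.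

What should that group do to the barrier? The forecaster argued that the group could act only through the electronic state of silicon at the transition state. The forecaster pictured five-coordinate silicon there, bound to both N7 and O4. It reasoned that a silicon atom poorer in electrons should accept the extra donor more willingly. The 4-nitrophenyl group was expected to raise the Lewis acidity of silicon, and the cyclopentyl group was expected to do the opposite. The forecaster concluded that the 4-nitrophenyl member would have the lower barrier, and it guessed how wide the gap between the two would be.

Unless the sentence names something else, read every energy as electronic energy at ωB97M-V/def2-TZVP on geometries from B3LYP-D3(BJ)/def2-SVP in the gas phase and every barrier as measured from the minimum at the reactant end of the path. The blind forecast that the 4-nitrophenyl member would have the lower barrier holds: the barrier in electronic energy above the minimum at the reactant end of the path at ωB97M-V/def2-TZVP//B3LYP-D3(BJ)/def2-SVP in the gas phase for the 4-nitrophenyl member, 11.3 kcal/mol, is lower than that for the cyclopentyl member, 13.2 kcal/mol. Side by side, the barrier in electronic energy above the minimum at the reactant end of the path at ωB97M-V/def2-TZVP//B3LYP-D3(BJ)/def2-SVP in the gas phase of the 4-nitrophenyl member lies 1.9 kcal/mol below that of the cyclopentyl member. Concerning the size of that gap, the blind forecast of 3.0 kcal/mol for the gap by which the 4-nitrophenyl member would lie below the other, both barriers taken in electronic energy above the minimum at the reactant end of the path at ωB97M-V/def2-TZVP//B3LYP-D3(BJ)/def2-SVP in the gas phase, came out 1.1 kcal/mol too large, which counts as a hit.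

What do the two transition states look like? The bonds to ask about are Si9-O4, the one forming, and Si9-N7, the one breaking. The bond orders are of Wiberg's kind, in the IAO basis, at B3LYP-D3(BJ)/def2-SVP. For these two bonds and for the balance between them, the two members are about the same in the mean share of their change in bond order that the two forming and breaking bonds have made, the share of its change in bond order that Si9-O4 has made, the share of its change in bond order that Si9-N7 has made and the synchronicity, all at the transition state. Along the path, the transition state is central in both members.

Where does the step end? The two products are `C/N=C(\C)O[SiH2]C1CCCC1` and `C/N=C(\C)O[SiH2]c1ccc([N+](=O)[O-])cc1`, each with silicon on oxygen. The reaction energy in electronic energy between the minima at the two ends of the path at ωB97M-V/def2-TZVP//B3LYP-D3(BJ)/def2-SVP in the gas phase for the cyclopentyl member, 4.8 kcal/mol, and that for the 4-nitrophenyl member, 4.0 kcal/mol, are about the same.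

One further pair of barriers remains to be set beside the first. The cyclopentyl member has a 15.4 kcal/mol barrier in electronic energy above the minimum at the reactant end of the path at B3LYP-D3(BJ)/def2-SVP in the gas phase for the cyclopentyl member. Beside it, the 4-nitrophenyl member has a 13.6 kcal/mol barrier in electronic energy above the minimum at the reactant end of the path at B3LYP-D3(BJ)/def2-SVP in the gas phase for the 4-nitrophenyl member.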